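A: On seeing the structures, the forecaster thought of an acyl shift joined to a ring closure. The starting compound is `CC(=O)[C@@H](C)NC=C(C)C` and the product is `CC(=O)C(C)(C)[C@H]1N[C@@H]1C`.

B: Take me through the atoms as drawn.

A: With labels the reaction is `C[C:2](=O)[C@@H:1](C)N[CH:5]=[C:8](C)C>>C[C:2](=O)[C:8](C)(C)[C@H:5]1N[C@@H:1]1C`. C2 is the carbonyl carbon and it is bonded to the stereocentre C1. C1 bears a methyl group and the nitrogen. The nitrogen is bonded to C5, and C5 is double-bonded to C8, which carries two methyl groups.

B: And the changes?

A: C1-C2 breaks. C2-C8 forms, which puts the acetyl group on a carbon with four carbon neighbours. C1-C5 forms, and a three-membered ring of C1, C5 and the nitrogen closes. C8-C5 drops to a single bond. The four reacting carbons make a ring of four atoms at the transition state.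

B: How did the forecaster reason toward a barrier?

A: The forecaster pictured the nitrogen lone pair pushing density through C5 toward C8. It reasoned that C8 would attack C2 as the old bond loosens, and that C1 would then be captured by C5. The forecaster judged that such a shift should have scant orbital assistance, so it expected a barrier above that of ordinary pericyclic steps. It thought that the driving force would be slight, and that the bond reorganisation would have to pay for the climb.

B: And the geometry?

A: The forecaster expected the breaking bond to be stretched beyond a normal single bond but still unsevered. It expected the ring-closing bond to be still long at that point. The forecaster reasoned that breaking and forming would both be about midway, so it expected a central transition state.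

B: Now the calculation. What does the saddle point look like?

A: The calculation gives lengths of 1.90 Å for C1-C5 and 1.85 Å for C2-C8 and 2.02 Å for C1-C2 at the transition state. For reference it gives C1-C2 at 1.54 Å at the reactant end of the path, and for the ring bond C1-C5 at 1.49 Å at the product end of the path.

B: One imaginary mode?

A: Yes, the calculation gives a single imaginary frequency of 872i cm-1. Within that mode, of the stretching of the three forming and breaking bonds in the imaginary mode, C2-C8 makes up 46%.

B: How far have the bonds changed?

A: A convention comes in here: by bond order is meant the Wiberg bond order in the IAO basis, by charge the IAO charge, at B3LYP-D3(BJ)/def2-SVP. The calculation finds that C2-C8 has covered 58% of the way to its product bond order at the transition state, and that C1-C5 has covered 31% of the way to its product bond order. On the two new bonds, C2-C8 is further along than C1-C5 at the transition state.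

B: And the breaking one?

A: By the calculation, C1-C2 has covered 50% of the way to its product bond order at the transition state. Over the set, the three forming and breaking bonds have made 46% of their change in bond order on average.

B: Does the path have any intermediate stop?

A: By the calculation, the path has a single stage, and along the path C2-C8 and C1-C2 change together.

B: What happens to the charge on C5?

A: The calculation gives C5 with a charge of -0.07 e at the reactant end of the path and C5 with a charge of 0.12 e at the transition state.

B: Then the energies. On what footing?

A: For all of them, the level is ωB97M-V/def2-TZVP//B3LYP-D3(BJ)/def2-SVP in the gas phase and the energies are given in electronic energy, unless something else is named; a barrier is counted from the minimum at the reactant end of the path. The calculation gives a barrier of 76.5 kcal/mol in electronic energy above the minimum at the reactant end of the path at ωB97M-V/def2-TZVP//B3LYP-D3(BJ)/def2-SVP in the gas phase.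

B: And the two ends of the path?

A: The calculation gives a reaction energy of 5.5 kcal/mol in electronic energy between the minima at the two ends of the path at ωB97M-V/def2-TZVP//B3LYP-D3(BJ)/def2-SVP in the gas phase.

B: Item by item, then. The barrier.

A: On the barrier, the blind forecast of 47.0 kcal/mol for the barrier in electronic energy above the minimum at the reactant end of the path at ωB97M-V/def2-TZVP//B3LYP-D3(BJ)/def2-SVP in the gas phase came out 29.5 kcal/mol too low.

B: The ring-closing bond.

A: On C1-C5, the blind forecast of 2.10 Å for C1-C5 at the transition state came out 0.20 Å too long.

B: The breaking bond.

A: On C1-C2, the forecast of 2.05 Å for C1-C2 came out 0.03 Å too long, which counts as a hit.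

B: And the place of the transition state on the path?

A: On that, the blind forecast that the transition state would be central holds: this is a central transition state.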